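The same bonds, the same fused skeleton and the same stereocentre stand on both sides of this step, and only the orientation of one ring about one bond is at issue. The molecule is `Cc1cc(Cl)ccc1[C@H]1c2c([n:6][c:8](-[c:3]3[c:2]([O:7]C)ccc(F)[cH:9]3)[n:1]2[CH:5](C)C)C(=O)N1c1cc(Cl)ccc1C`. Its core is an imidazole ring fused to a lactam ring; the lactam nitrogen and the stereocentre carbon each carry a benzene ring bearing a chlorine and a methyl group. The moving part is C3-C8, which joins a fluorinated methoxybenzene ring at C3 to the imidazole at C8, the carbon between N1 and N6. What happens here is a turn around the bond between two aromatic rings, by way of the flat form. The chlorinated rings and the lactam carbonyl lie at the far end of the core from C8, and the fluorine sits on the ring carbon beside C9. The source of energies and coordinates is OrbMol v2 (a neural network potential). Of the four atoms beside the axis, C2 bears a methoxy group, C9 bears a hydrogen, N1 bears a branched alkyl carbon and N6 is bare. Going through the plane brings C2 past N6 and C9 past N1. What angle do the ring planes reach at the top? How near do O7 and N6 come on one edge, and H9 and H5 on the other? Does the axis stretch, and does the angle at C8 give way? What does the passage cost, and do the two ends differ in energy? The angle between the two ring planes goes from about 60° at the outset to 6° at the top and to about 55° at the finish. At the top the dihedral angle C2-C3-C8-N1 comes to 173°. On the edge where C2 faces N6, the closest contact at the top is O7···N6 at 2.56 Å. At the top, where C9 meets N1, H9···H5 is down to 1.73 Å. The potential imitates ωB97M-V in def2-TZVPD. The angle C3-C8-N6 moves from 124° through 122° at the top to 123°. C3-C8 goes from 1.48 Å through 1.49 Å at the top to 1.48 Å. The measure is gas-phase electronic energy, from the starting minimum. The passage requires a climb of 12.5 kcal/mol to the saddle point. The barrier belongs to one initial conformer. End minus start is 0.1 kcal/mol, too little to call one the lower. The passage with C2 facing N1 was not computed.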